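As drawn in `Cc1c(O)[o+][c-:6][n:8]1[CH:2]=O>>Cc1c(O)o[c:6]([CH:2]=O)[n:8]1`, a formyl group sits on ring nitrogen N8, and the ring carbon next to it, C6, carries a formal negative charge and no substituent at all. In this step a carbon-carbon bond forms and a carbon-nitrogen bond breaks; the steps of its class, steps that start from one molecule, taken from a public data set and computed anew, all share this pattern of bonds between the same elements. In the steps of one class the same bonds change and the same ones share an atom; the members have at most 10 non-hydrogen atoms. The reactant is a single five-membered ring of three carbons, one nitrogen and one oxygen. The ring oxygen carries a formal positive charge, so the molecule as a whole is neutral. C6 lies between that oxygen and N8. The other ring neighbour of N8 is the carbon with the methyl group, and the next carbon round holds a hydroxyl group and closes the ring to the positively charged oxygen. The formyl carbon C2 has its own hydrogen and its double bond to oxygen, and its single bond to N8 is its one link to the ring. Two bonds change, both at C2: C6-C2 forms and C2-N8 breaks. The atom that C2 leaves and the atom that it joins are direct neighbours in the ring. In the product C6 bears the formyl group, N8 has two ring bonds and no substituent, and both formal charges are gone. Both barriers count from the minimum at the reactant end of the path, at B3LYP-D3(BJ)/def2-SVP in the gas phase, with geometries and harmonic frequencies of that level; in this class one molecule passes through the saddle point. The zero-point energy is the vibrational energy left at absolute zero; the saddle point's share less the starting point's is added to the electronic barrier. In electronic energy the barrier is 32.7 kcal/mol, with zero-point energy 31.6 kcal/mol: this step's correction comes to -1.1 kcal/mol. 135 steps of the class are counted: their median correction is -1.7 kcal/mol, and four of five run from -2.8 kcal/mol to -1.0 kcal/mol; this step's correction lies inside that range. A margin of 1.1 kcal/mol around the electronic barrier less 1.7 kcal/mol took in at least four in five of these steps: keep it for a further step. What the median correction gives here, 31.0 kcal/mol, misses the computed 31.6 kcal/mol by 0.6 kcal/mol: inside the margin.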